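A: How high is the barrier for this step?

B: Take the drawing first: `[Ni:3](<-[C:1]1N(CCN1c1c(cc(C)cc1C)C)c1c(C)cc(C)cc1C)([Br:4])[CH2:5][CH2:6]c1ccc(C2C[C@@H](N(N=2)C(=S)N)c2ccc(F)cc2)cc1Cl>>[NiH:3]<-1([Br:4])(<-[C:1]2N(c3c(cc(C)cc3C)C)CCN2c2c(C)cc(C)cc2C)<-[CH2:5]=[CH:6]1c1c(cc(cc1)C1=NN(C(=S)N)[C@@H](c2ccc(cc2)F)C1)Cl`.

A: What kind of step is it?

B: What happens here is a beta-hydride elimination at nickel.

A: What do the marks around the metal tell us?

B: An arrow in the drawing shows a ligand atom that lends electrons to the metal, and neighbouring carbons with arrows are held side-on as one unit.

A: What gave the structures?

B: The source of the energies and structures is OrbMol v2, which is a neural network potential.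

A: And what sits on the metal?

B: At the start Ni3 holds a dimesityl imidazolidinylidene carbene and bromide. The chain C5-C6 also hangs on Ni3 through C5, and C6 carries a chlorophenyl ring. That ring bears a pyrazoline ring with a thiocarbamoyl group on nitrogen and a fluorophenyl group on carbon. The carbon bearing the fluorophenyl group is a stereocentre, and the step leaves it untouched.

A: Which atoms move?

B: In the drawing Ni3-H6 forms, and C6-H6 breaks; C6 joins Ni3 as part of the bound alkene.

A: Does the drawing hide any contact at the start?

B: The drawing leaves it out, but at the start H6 and C6 are already held by Ni3, an agostic contact.

A: What stands opposite what on the metal?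

B: On Ni3, C5 lies opposite C1 at the start and the former H6 opposite Br4 at the end; forms with the ligands rearranged were left out.

A: And the spin state?

B: The complex was taken as a singlet throughout.

A: How does the shape run across the three points, starting with the hydrogen?

B: Ni3-H6 is 1.60 Å before the step, 1.44 Å in the transition structure and 1.44 Å after the step. Before the step C6-H6 comes to 1.22 Å. The saddle-point length of C6-H6 is left out, as the method fixes it less well.

A: And the carbons on the metal?

B: Ni3-C6 is 2.11 Å before the step. Ni3-C5 is 1.89 Å before the step and 2.01 Å in the transition structure. Before the step C5-C6 is 1.48 Å, at the transition state 1.40 Å, after the step 1.36 Å.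

A: What about the carbene and the bromide?

B: Ni3-C1 is 1.96 Å before the step, 1.89 Å at the saddle point and 1.86 Å after the step. Ni3-Br4 goes from 2.30 Å through 2.36 Å at the saddle point to 2.39 Å. The angle C1-Ni3-H6 goes from 87° before the step to 82° at the saddle point and to 72° after the step.

A: Now the energies, and my first question.

B: OrbMol v2 approximates ωB97M-V/def2-TZVPD, and a small network taught at that level on like steps corrected its electronic energies. The electronic energies contain no zero-point energy, while a hydrogen moves in this step. Gas-phase electronic energy is meant, measured from the starting form. The step takes a climb of 2.6 kcal/mol to the saddle point. The barrier is that of a single initial conformer. The end lies 1.2 kcal/mol above the start.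

A: How firm are those figures?

B: One barrier of the step, forward or back, is near the method's error. Counting zero-point energy, less than one kcal/mol is left of the reverse barrier.

A: And how much of the chemistry does this cover?

B: This is a single step of the cycle, from a complex taken as already formed.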